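`N#C[C@H:4]1[C:9](=O)[CH:7]=[C:2]1c1ccccc1F`

One bond has to break and none forms as drawn: C9-C4, in `N#C[C@H:4]1[C:9](=O)[CH:7]=[C:2]1c1ccccc1F>>N#C/[CH:4]=[C:2](\c1ccccc1F)[CH:7]=[C:9]=O`. The left side holds a four-membered ring. Its atoms are C4, C9, C7 and C2. The carbonyl oxygen sits on C9, the cyano group and a hydrogen on C4, and the fluorophenyl group on C2. C7 and C2 share the ring's double bond. With C9-C4 broken, the right side is an open chain: the cyano group on C4, then C2 with its fluorophenyl group, then C7, then C9 with its oxygen. Bookkeeping for the rest of the drawing: C9-C7 rises to a double bond, C2-C4 rises to a double bond, and C7-C2 drops to a single bond. As drawn, from left to right, this step is an electrocyclic ring opening of a cyclobutenone to a vinylketene.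

What I want to pin down: how high is the barrier at this one saddle point? How far does that number move from one kind of energy to the next? And how far does it move on the same geometries at other levels?

Convention first: here the level is ωB97M-V/def2-TZVP//B3LYP-D3(BJ)/def2-SVP in the gas phase, energies are told in electronic energy and a barrier is measured from the minimum at the reactant end of the path, save where something else is named. On that footing the step has a barrier of 22.7 kcal/mol above the minimum at the reactant end of the path, in electronic energy at ωB97M-V/def2-TZVP//B3LYP-D3(BJ)/def2-SVP in the gas phase.

Now the kinds of energy, one at a time. Zero-point energy is the vibrational energy a molecule keeps even in its lowest vibrational state. Counting it in, the step has a barrier of 21.2 kcal/mol above the minimum at the reactant end of the path, in electronic energy with zero-point energy at ωB97M-V/def2-TZVP//B3LYP-D3(BJ)/def2-SVP in the gas phase. Enthalpy gives a barrier of 21.2 kcal/mol above the minimum at the reactant end of the path, in enthalpy at ωB97M-V/def2-TZVP//B3LYP-D3(BJ)/def2-SVP in the gas phase. Free energy is next, and the step shows a barrier of 21.3 kcal/mol above the minimum at the reactant end of the path, in free energy (harmonic, 1 atm) at ωB97M-V/def2-TZVP//B3LYP-D3(BJ)/def2-SVP in the gas phase. Then the low modes: here the step has a barrier of 21.2 kcal/mol above the minimum at the reactant end of the path, in free energy (low modes after Grimme, 1 atm) at ωB97M-V/def2-TZVP//B3LYP-D3(BJ)/def2-SVP in the gas phase. Then the standard state, harmonic treatment: the calculation finds a barrier of 21.3 kcal/mol above the minimum at the reactant end of the path, in free energy (harmonic, 1 M) at ωB97M-V/def2-TZVP//B3LYP-D3(BJ)/def2-SVP in the gas phase. The low-mode treatment at that standard state comes to a barrier of 21.2 kcal/mol above the minimum at the reactant end of the path, in free energy (low modes after Grimme, 1 M) at ωB97M-V/def2-TZVP//B3LYP-D3(BJ)/def2-SVP in the gas phase.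

Worth noting the same walk as shifts on the optimisation level. Going from electronic energy to electronic energy with zero-point energy at B3LYP-D3(BJ)/def2-SVP in the gas phase lowers the barrier, counted from the minimum at the reactant end of the path, by 1.5 kcal/mol. Going from electronic energy to free energy (harmonic, 1 atm) at B3LYP-D3(BJ)/def2-SVP in the gas phase lowers the barrier, counted from the minimum at the reactant end of the path, by 1.4 kcal/mol. Going from electronic energy to free energy (low modes after Grimme, 1 atm) at B3LYP-D3(BJ)/def2-SVP in the gas phase lowers the barrier, counted from the minimum at the reactant end of the path, by 1.5 kcal/mol.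

Next, hold the geometries fixed and change only the level of the energies. The barrier in electronic energy above the minimum at the reactant end of the path in the gas phase, always with the saddle point and the minima on both sides as optimised at B3LYP-D3(BJ)/def2-SVP, comes to 18.7 kcal/mol at B3LYP-D3(BJ)/def2-SVP, 22.0 kcal/mol at M06-2X/6-311+G(d,p), 21.8 kcal/mol at M06-2X/def2-TZVP and 22.7 kcal/mol at ωB97M-V/def2-TZVP. Each shift against the optimisation level gets its own line in these notes. Set against B3LYP-D3(BJ)/def2-SVP, M06-2X/6-311+G(d,p)//B3LYP-D3(BJ)/def2-SVP raises the barrier, counted from the minimum at the reactant end of the path, by 3.3 kcal/mol; both barriers are in electronic energy in the gas phase. Set against B3LYP-D3(BJ)/def2-SVP, M06-2X/def2-TZVP//B3LYP-D3(BJ)/def2-SVP raises the barrier, counted from the minimum at the reactant end of the path, by 3.1 kcal/mol; both barriers are in electronic energy in the gas phase.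

Where does the step lead? The step has a -2.2 kcal/mol reaction energy between the minima at the two ends of the path, in electronic energy at B3LYP-D3(BJ)/def2-SVP in the gas phase. The path ends with a -0.3 kcal/mol reaction energy between the minima at the two ends of the path, in electronic energy at ωB97M-V/def2-TZVP//B3LYP-D3(BJ)/def2-SVP in the gas phase.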